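Given only `CS(=O)(=O)[N:8]=[N+:2]=[N-:3].c1coc([C:4]#[CH:9])c1>>CS(=O)(=O)[n:8]1[n:2][n:3][c:4](-c2ccco2)[cH:9]1`, the forecaster thought first of the sulfonyl group on N8. The step drawn here, read from left to right, is a 1,3-dipolar cycloaddition of an azide to an alkyne. Partner A is `CS(=O)(=O)[N:8]=[N+:2]=[N-:3]`, which bears N2, N3 and N8, and partner B is `[CH:9]#[C:4]c1ccco1`, which bears C4 and C9. Partner A is a chain of three nitrogens, with the sulfonyl group on N8 and a methyl group on the sulfur. In partner B a triple bond joins C4 and C9; C4 carries the furan ring and C9 carries a hydrogen. Two bonds form, N8-C9 and N3-C4. The product ring runs N8, N2, N3, C4, C9 and back to N8, so the furan ring stands next to N3.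

The forecaster reasoned that the sulfonyl group would pull electron density out of partner A and lower its empty orbital. Partner B should then mainly donate into partner A. The furan ring on C4 should raise the filled orbital of partner B, so the pairing should be reasonably matched. Both linear partners would still have to distort before bonding could start. From that balance the forecaster inferred a figure for the barrier above the complex of the two partners.

The two new bonds were expected to differ. The forecaster mistook N8 for the more electron-poor end of partner A; in an azide that end is the terminal nitrogen, here N3. C9 should be the more accessible and more nucleophilic carbon of partner B, so, on that view of partner A, N8-C9 should be the more advanced bond. The furan ring on C4 and the supposedly poorer polarity match at that end should leave N3-C4 the longer bond. The forecaster concluded with a distance for each of the two. Both bonds should still be stretched well beyond their final ring lengths, yet both linear partners should already be bent appreciably. The forecaster concluded that the transition state would sit midway along the path, neither distinctly early nor late.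

What does the calculation make of the saddle point? The path has a single stage, and its saddle point carries a single imaginary frequency of 414i cm-1. The bond at the sulfonyl end is N8-C9. The optimised structure has N8-C9 measuring 2.16 Å at the transition state; the forecast of 2.15 Å for N8-C9 was 0.01 Å too short, which counts as a hit. The furan side shows N3-C4 measuring 2.24 Å. The forecast of 2.30 Å for N3-C4 was 0.06 Å too long, which counts as a hit. The ring itself has N8-C9 measuring 1.37 Å at the product end of the path and N3-C4 measuring 1.38 Å. The motion across the saddle point involves both bonds: of the stretching of the two forming bonds in the imaginary mode, N8-C9 makes up 45%.

What does it cost to reach this geometry? The setting, unless another is named: electronic energy, ωB97M-V/def2-TZVP//B3LYP-D3(BJ)/def2-SVP, the gas phase, with a barrier measured from the complex of the two partners. The electronic distortion energy of partner B at B3LYP-D3(BJ)/def2-SVP in the gas phase, 7.9 kcal/mol, is smaller than that of partner A, 20.7 kcal/mol. Set against that distortion is an electronic interaction energy of -15.6 kcal/mol between the two distorted partners at the transition state at B3LYP-D3(BJ)/def2-SVP in the gas phase. A first figure for the climb is a barrier of 13.1 kcal/mol in electronic energy above the separated molecules at B3LYP-D3(BJ)/def2-SVP in the gas phase. The second figure is a barrier of 23.3 kcal/mol in electronic energy above the complex of the two partners at ωB97M-V/def2-TZVP//B3LYP-D3(BJ)/def2-SVP in the gas phase. The blind forecast of 21.0 kcal/mol for the barrier in electronic energy above the complex of the two partners at ωB97M-V/def2-TZVP//B3LYP-D3(BJ)/def2-SVP in the gas phase was 2.3 kcal/mol too low. Past the saddle point the path ends in the ring, with a reaction energy that comes to -63.5 kcal/mol in electronic energy between the minima at the two ends of the path at ωB97M-V/def2-TZVP//B3LYP-D3(BJ)/def2-SVP in the gas phase.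

The orbitals of the two partners come next. The gap from the HOMO of partner B to the LUMO of partner A at B3LYP-D3(BJ)/def2-SVP, 4.1 eV, is smaller than the gap from the HOMO of partner A to the LUMO of partner B at B3LYP-D3(BJ)/def2-SVP, 7.4 eV. That pairing is made up of the HOMO of partner B at -6.2 eV at B3LYP-D3(BJ)/def2-SVP and the LUMO of partner A at -2.1 eV at B3LYP-D3(BJ)/def2-SVP.

How far have the electrons and bonds moved at the saddle point? Charges are IAO charges and bond orders are Wiberg bond orders in the IAO basis, at B3LYP-D3(BJ)/def2-SVP. Partner B has given up 0.03 e of charge at the transition state, and partner A has taken up 0.03 e of charge at the transition state. Along the path N8-C9 and N3-C4 change together. The new bonds stand at an N8-C9 bond order of 0.28 at the transition state and an N3-C4 bond order of 0.28. The bonds of the two partners show an N2-N3 bond order of 2.19 and a C9-C4 bond order of 2.44. At the transition state, N8-C9 and N3-C4 are about equally far along, and the two forming bonds have made 22% of their change in bond order on average at the transition state. As to the place of the saddle point on the path, the blind forecast that the transition state would be central does not hold: this is an early transition state.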